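`C[C:5](O[CH:7](N)[CH:2](N)[CH3:6])=[O:1]`

I start with what hangs on each reacting atom. C5 is a carbonyl carbon. It carries a methyl group, the double-bonded O1 and the ester oxygen. That ester oxygen is bonded to C7. C7 carries one hydrogen and an amino group, and it is bonded to C2. C2 carries its own hydrogen, a second amino group and the methyl carbon C6. H6 is one of the three hydrogens on C6. So the two amino groups stand on neighbouring carbons, and the ester oxygen shares a carbon with one of them.

Here is the reaction as drawn: `C[C:5](O[CH:7](N)[CH:2](N)[CH3:6])=[O:1]>>C[C:5]1([OH:1])O[CH:7]1N.N[CH:2]=[CH2:6]`

I read the change off the two sides. Two bonds form: C7-C5 and O1-H6. Two bonds break: C7-C2 and C6-H6. C2-C6 rises to a double bond. C5-O1 drops to a single bond. I trace the reacting atoms once around, and they form a ring of six atoms: H6, C6, C2, C7, C5 and O1. Now the right-hand side. One molecule has a ring of three atoms: C5, the ester oxygen and C7. C5 there bears a hydroxyl group made from O1 and the former H6. C7 keeps its amino group. The other molecule holds the C2-C6 double bond, and C2 keeps its amino group.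

What would one expect from the structures alone? The forecaster reasoned that a hydrogen on an unactivated methyl group would need considerable reorganisation to move. The forecaster reasoned that trading the carbonyl pi bond for a three-membered ring would cost a lot of energy. The forecaster expected a strongly uphill reaction and concluded that the transition state would be late. The forecaster argued that the amino group on C7 and the ester oxygen would help C7 tolerate partial positive charge as C7-C2 stretched. It expected the amino group on C2 to stabilise the forming double bond. The forecaster inferred that C7-C2 cleavage should advance first while H6 still sat mostly on C6. Formation of O1-H6 would lag. The forecaster pictured a path in two stages through one transition state. The hydrogen transfer and the closing of the ring would come in the second. The forecaster also guessed a figure for the barrier from these costs.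

I turn to the calculation and walk the path from the reactant end. Unless something else is named, an energy here is an electronic energy at B3LYP-D3(BJ)/def2-SVP in the gas phase, and a barrier is counted from the minimum at the reactant end of the path. By bond order is meant the Wiberg bond order in the IAO basis, by charge the IAO charge.

I want the four bonds that form or break, at a point near the start of the stretch. 3% into the stretch of the path in which the bonds change, the electronic energy at B3LYP-D3(BJ)/def2-SVP in the gas phase stands at 42.7 kcal/mol above the minimum at the reactant end of the path; C7-C5 is 2.14 Å long (bond order 0.05), O1-H6 is 2.05 Å long (0.02), C7-C2 is 1.85 Å long (0.83), C6-H6 is 1.10 Å long (0.94).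

I note those four values and move on. Next I watch C7 with its two partners, C2 and C5, and H6 with its two partners, C6 and O1. 48% into that stretch the energy stands at 74.6 kcal/mol; C7-C5 is 1.81 Å long (bond order 0.41), O1-H6 is 1.83 Å long (0.07), C7-C2 is 2.37 Å long (0.37), C6-H6 is 1.11 Å long (0.86).

At 48% of that stretch the path is not yet at its end: the energy there lies 32.8 kcal/mol above the minimum at the product end of the path. The step has a 41.8 kcal/mol reaction energy in electronic energy between the minima at the two ends of the path at B3LYP-D3(BJ)/def2-SVP in the gas phase.

Where does the top of the climb lie? The transition state comes at 61% of the stretch of the path in which the bonds change. How high is that top? The path has a barrier in electronic energy above the minimum at the reactant end of the path at B3LYP-D3(BJ)/def2-SVP in the gas phase that comes to 76.6 kcal/mol. Beside it stands a barrier in electronic energy above the minimum at the reactant end of the path at ωB97M-V/def2-TZVP//B3LYP-D3(BJ)/def2-SVP in the gas phase that comes to 81.8 kcal/mol. The blind forecast of 55.0 kcal/mol for the barrier in electronic energy above the minimum at the reactant end of the path at B3LYP-D3(BJ)/def2-SVP in the gas phase was 21.6 kcal/mol too low. As for where the saddle point stands, the blind forecast that the transition state would be late does not hold: judged by how far the bond changes have come, the transition state is central.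

Now the last question. Do the bonds change together or one after the other? I take them pair by pair. C7-C2 reaches half of its change at 40% of the stretch of the path in which the bonds change, and O1-H6 reaches half of its change at 88% of that stretch. The sequence of this pair: the blind forecast that C7-C2 would change before O1-H6 along the path holds: along the path C7-C2 changes before O1-H6. What about the new carbon bond? Along the path C7-C5 changes before O1-H6. And the two bonds of the moving hydrogen? Along the path C6-H6 and O1-H6 change together. The blind forecast that the path would run in two stages does not hold: the path has a single stage.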